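Which bonds have to be made and broken in `Fc1ccc([C:7]2=[CH:8][CH:3]=[CH:6][C@@H:2]2[SiH3:9])cc1>>Fc1ccc([C@@:7]2([SiH3:9])[CH:8]=[CH:3][CH:6]=[CH:2]2)cc1`? One bond forms, Si9-C7, and one bond breaks, Si9-C2. The silicon atom Si9 starts on C2 and ends on C7, and it keeps its three hydrogens throughout.

As drawn, from left to right, this step is a [1,5]-sigmatropic shift of a silyl group around a cyclopentadiene ring.

What is the reactant? Its core is a ring of five carbon atoms: C7, C8, C3, C6 and C2. The ring has two double bonds, C7-C8 and C3-C6, joined through the single bond C8-C3. C2 is the one saturated ring carbon. It bears the silyl group and one hydrogen, and its two ring neighbours are C6 and C7.

What is the product? The ring has the same five carbon atoms, but the saturated position has moved to C7. That carbon now bears the silyl group and the aryl group, and it has no hydrogen. Its two ring neighbours are C8 and C2, each a doubly bonded carbon with one hydrogen. The two double bonds of the product are C8-C3 and C2-C6.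

What happens to the other ring bonds? C2-C6 rises to a double bond. C8-C3 rises to a double bond. C7-C8 drops to a single bond. C3-C6 drops to a single bond. The ring has two double bonds on each side of the arrow, and their positions differ.

What does this step bear at its reacting atoms? At C2, the carbon that Si9 leaves, the one other substituent is a hydrogen. At C7, the carbon that Si9 reaches, the substituent is a para-fluorophenyl group, attached through one of its ring carbons. This group stays on C7 in reactant and product, and no bond within it changes. Its fluorine stands on the aryl ring, opposite the point of attachment, and is on no reacting atom. C8, the other ring neighbour of C7, bears one hydrogen, as do C3 and C6. The migrating group itself bears hydrogens alone.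

How far a bond has come means the share that it has made of its change in Wiberg bond order between the path's two ends; energies are electronic, at B3LYP-D3(BJ)/def2-SVP, in the gas phase, counted from the minimum at the reactant end of the path. This step's barrier is 17.1 kcal/mol and its reaction energy +7.7 kcal/mol. The saddle point in numbers: Si9-C7 2.16 Å (bond order 0.42) and Si9-C2 2.18 Å (bond order 0.41). On the mean the two forming and breaking bonds have come 53% of their way at the saddle point; the 152 steps of its class computed alike show a median of 51%, eight of ten between 49% and 54%: this step lies at the upper edge of that span, within a point of its end. Up to a reaction energy of +1.4 kcal/mol, their median, these steps make up the half with the lower reaction energies, with saddle points at a median of 50%; the other half at 52%: in this class the bonds have come less far at the saddle points of the steps with the lower reaction energies; this step is of the half with the higher reaction energies. Three classes, computed alike and ordered by their median reaction energies, each with that median and, behind it, the median of how far the bonds have come at its saddle points: an addition of a singlet carbene to an alkyne (a cyclopropene forms), 45 steps: -66.8 kcal/mol, 26%; a [2+2] cycloaddition of two ketenes to a 4-alkylidene beta-lactone (the diketene type), 251 steps: -30.8 kcal/mol, 33%; this step's class, 152 steps: +1.4 kcal/mol, 51%. A next step of this step's class has 3 points to allow for around the class's median: eight of ten or more of its steps keep within that; less far the lower that next step's reaction energy.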